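I begin with the alkene, `CC(=O)OC[C:3]1=[CH:4]CCCC1`. C3 carries the acetoxymethyl group and sits in the ring. It has no hydrogen. C4 is its double-bond neighbour, and C4 has one hydrogen and one further ring neighbour. The ester group stands one carbon away from C3. The ring has six atoms. Now the other molecule, `[N-:7]=[N+:1]=[O:9]`. It is a chain of three atoms: N7 at one end, N1 in the middle, O9 at the other end. That gives two ends to place on two alkene carbons, and I count two ways of doing it.

I commit to the fork. Path one pairs O9 with C3 and N7 with C4: `[N-:7]=[N+:1]=[O:9].CC(=O)OC[C:3]1=[CH:4]CCCC1>>CC(=O)OC[C@@:3]12CCCC[C@@H:4]1[N:7]=[N:1][O:9]2`. O9-C3 forms and N7-C4 forms. Its name is the acetoxymethyl-bearing carbon at oxygen path. Path two swaps the ends: `[N-:7]=[N+:1]=[O:9].CC(=O)OC[C:3]1=[CH:4]CCCC1>>CC(=O)OC[C@:3]12CCCC[C@H:4]1[O:9][N:1]=[N:7]2`. O9-C4 forms and N7-C3 forms. Its name is the acetoxymethyl-bearing carbon at nitrogen path. In both, C3-C4 drops to a single bond and O9-N1 drops to a single bond. Both close a ring of five atoms: C3, C4, N7, N1 and O9. In the product of path one, `CC(=O)OC[C@@:3]12CCCC[C@@H:4]1[N:7]=[N:1][O:9]2`, C3 holds O9 and the acetoxymethyl group, and C4 holds N7 and its hydrogen. In the product of path two, `CC(=O)OC[C@:3]12CCCC[C@H:4]1[O:9][N:1]=[N:7]2`, C3 holds N7 and the acetoxymethyl group, and C4 holds O9 and its hydrogen. The bonds are settled. The energies are the open question.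

What would the structures alone suggest? The forecaster reasoned that N7 would be the nucleophilic end of the chain and O9 the electrophilic end, a premise that is probably mistaken, since in nitrous oxide the oxygen is usually the nucleophilic end and the terminal nitrogen the electrophilic one. The forecaster judged that the acetoxymethyl group would act as an alkyl substituent with a weak inductive pull from its ester. It reasoned that the occupied frontier orbital of the alkene would lean toward C4 and that the vacant one would lean toward C3. From its premise about the chain, the forecaster reasoned that matching the ends would put O9 on C4 and N7 on C3. The forecaster thought that this pairing would place developing positive character on the better stabilized C3. On the same premise, the forecaster argued that oxygen on C3 would be electronically mismatched. The forecaster expected that the acetoxymethyl-bearing carbon at nitrogen path would have the lower barrier.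

Energies are given in electronic energy at ωB97M-V/def2-TZVP//B3LYP-D3(BJ)/def2-SVP in the gas phase and a barrier is counted from the separated molecules, unless something else is named. Now the barriers. The blind forecast that the acetoxymethyl-bearing carbon at nitrogen path would have the lower barrier does not hold: the barrier in electronic energy above the separated molecules at ωB97M-V/def2-TZVP//B3LYP-D3(BJ)/def2-SVP in the gas phase on the acetoxymethyl-bearing carbon at oxygen path, 29.1 kcal/mol, and that on the acetoxymethyl-bearing carbon at nitrogen path, 29.2 kcal/mol, are about the same.

I put the two paths next to each other. The barrier in electronic energy above the separated molecules at ωB97M-V/def2-TZVP//B3LYP-D3(BJ)/def2-SVP in the gas phase of the acetoxymethyl-bearing carbon at nitrogen path and that of the acetoxymethyl-bearing carbon at oxygen path lie 0.1 kcal/mol apart, which counts as about the same. The acetoxymethyl-bearing carbon at oxygen path and the acetoxymethyl-bearing carbon at nitrogen path lie too close to name a winner.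

Next I go inside the two transition states. In each, the reacting atoms form a ring of five atoms. How far has each new bond come? The bond orders are of Wiberg's kind, in the IAO basis, at B3LYP-D3(BJ)/def2-SVP. I take oxygen on C3. O9-C3 has covered 34% of the way to its product bond order at the transition state of the acetoxymethyl-bearing carbon at oxygen path, and N7-C4 has covered 47% of the way to its product bond order. The two forming bonds have made 40% of their change in bond order on average.

Now I swap the ends and take oxygen on C4. O9-C4 has covered 37% of the way to its product bond order at the transition state of the acetoxymethyl-bearing carbon at nitrogen path, and N7-C3 has covered 46% of the way to its product bond order. The two forming bonds have made 41% of their change in bond order on average.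

I set these averages side by side: the mean share of their change in bond order that the two forming bonds have made at the transition state of the acetoxymethyl-bearing carbon at oxygen path, 40%, and that at the transition state of the acetoxymethyl-bearing carbon at nitrogen path, 41%, are about the same. Where does each saddle point stand on its path? The transition state is central in both paths. One more number describes the two forming bonds as a pair. The synchronicity at the transition state of the acetoxymethyl-bearing carbon at oxygen path, 0.83, is smaller than that at the transition state of the acetoxymethyl-bearing carbon at nitrogen path, 0.89.

I move on to the two products. The reaction energy in electronic energy between the separate, relaxed molecules of the two sides at ωB97M-V/def2-TZVP//B3LYP-D3(BJ)/def2-SVP in the gas phase on the acetoxymethyl-bearing carbon at oxygen path, -12.3 kcal/mol, and that on the acetoxymethyl-bearing carbon at nitrogen path, -13.2 kcal/mol, are about the same.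

One check remains, the level used for the geometries. The barrier in electronic energy above the separated molecules at B3LYP-D3(BJ)/def2-SVP in the gas phase on the acetoxymethyl-bearing carbon at oxygen path, 23.3 kcal/mol, and that on the acetoxymethyl-bearing carbon at nitrogen path, 23.2 kcal/mol, are about the same.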